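What happens to the atoms in the step `C/[CH:2]=[C:1](C)\[N:6]=[CH:5]\C>>C[CH:2]1[C:1](C)=[N:6][CH:5]1C`, and where does its barrier stand between two kinds of calculation and among the steps of its class? Methyl groups sit on C2, C1 and C5, three in all; C2 and C5 each also bear one hydrogen, and N6 is bonded to C1 and C5 alone. The steps classed with this one are steps that start from one molecule, taken from a public data set and computed anew; they share one pattern of bonds with it: a carbon-carbon bond forms, a carbon-nitrogen single bond becomes a double bond, a carbon-carbon double bond becomes a single bond and a carbon-nitrogen double bond becomes a single bond. The class takes in which changing bonds share an atom and leaves out all else in a structure; in size the members go up to 10 non-hydrogen atoms. The reactant is a single open-chain molecule, and its four reacting atoms lie in a row: C2, C1, N6, C5. A carbon-carbon double bond joins C2 to C1, a carbon-nitrogen double bond joins N6 to C5, and the single bond C1-N6 links the two. The chain ends C2 and C5 are the atoms that meet: C5-C2 forms. In the same step C1-C2 drops to a single bond, C5-N6 drops to a single bond, and C1-N6 rises to a double bond. At the saddle point the reacting atoms form a ring of four atoms. The product is a four-membered ring with one nitrogen in it: C2 and C5 are now saturated ring carbons, each bearing a methyl group and a hydrogen, C1 bears its methyl group at the double bond to N6, and N6 has its two ring bonds alone. Both barriers are electronic energies in the gas phase, counted from the minimum at the reactant end of the path, on geometries from B3LYP-D3(BJ)/def2-SVP. -0.5 kcal/mol: by so much this step's barrier moves from B3LYP-D3(BJ)/def2-SVP, 42.3 kcal/mol, to ωB97M-V/def2-TZVP, 41.8 kcal/mol. The 289 steps of its class computed alike show -0.8 kcal/mol in the median for that change, eight of ten between -3.4 kcal/mol and +0.7 kcal/mol: this step lies inside that span. The allowance, 2.6 kcal/mol, is larger than the class's median move, -0.8 kcal/mol: on a next step of this class computed alike expect the barrier at ωB97M-V/def2-TZVP within 2.6 kcal/mol of the barrier at B3LYP-D3(BJ)/def2-SVP with the median added, as in eight of ten or more of these steps; on a single step the median may bring the sum nearer or take it further off. If nothing is added, this step's barrier at B3LYP-D3(BJ)/def2-SVP is 0.5 kcal/mol off the one at ωB97M-V/def2-TZVP; with the median added the sum reads 41.5 kcal/mol and misses by 0.3 kcal/mol: within the allowance. The 289 steps counted include this step.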